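`C=[CH:7][O:5][C:9](C)=O`

The bonds of this step change in a ring of four atoms at the saddle point, C7, H7, C9 and O5, and the reaction as drawn is `C=[CH:7][O:5][C:9](C)=O>>C[CH:9]=O.C=[C:7]=[O:5]`. In the reactant, C7 carries H7, is doubly bonded to a methylene end and is singly bonded to O5. O5 is in turn bonded to the carbonyl carbon C9, which also bears a methyl group. Reading the two sides against each other, H7 passes from C7 to C9: C7-H7 breaks and C9-H7 forms. C9-O5 breaks as well, which leaves O5 on C7 alone, and C7-O5 rises to a double bond. The fragment holding C9 leaves as `C[CH:9]=O`, with the former H7 now on C9, and the fragment holding C7 as `C=[C:7]=[O:5]`, with C7 doubly bonded to both its neighbours.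

The saddle point and the minima on both sides of it were optimised at B3LYP-D3(BJ)/def2-SVP in the gas phase. Each other level is a single point on those same structures. Three questions are open. What does a change of level do to the barrier of this step, and by how much? How high is the barrier at each level? What does the reaction energy between the two ends of the path come to?

Barriers are counted from the minimum at the reactant end of the path; unless something else is named they are given in electronic energy, in the gas phase, at B3LYP-D3(BJ)/def2-SVP. Beginning with the level that keeps the basis set of the geometry's own level, in electronic energy in the gas phase, the change from B3LYP-D3(BJ)/def2-SVP to B3LYP/def2-SVP//B3LYP-D3(BJ)/def2-SVP moves the barrier, counted from the minimum at the reactant end of the path, by 0.9 kcal/mol, which counts as about the same. The two remaining levels carry another functional and another basis set. For the first of them, in electronic energy in the gas phase, the change from B3LYP-D3(BJ)/def2-SVP to M06-2X/def2-TZVP//B3LYP-D3(BJ)/def2-SVP raises the barrier, counted from the minimum at the reactant end of the path, by 4.1 kcal/mol. For the second, in electronic energy in the gas phase, the change from B3LYP-D3(BJ)/def2-SVP to ωB97M-V/def2-TZVP//B3LYP-D3(BJ)/def2-SVP raises the barrier, counted from the minimum at the reactant end of the path, by 1.5 kcal/mol. As for the height of the barrier itself, with the saddle point and the minima on both sides kept as optimised at B3LYP-D3(BJ)/def2-SVP, the barrier in electronic energy above the minimum at the reactant end of the path in the gas phase comes to 73.1 kcal/mol at B3LYP-D3(BJ)/def2-SVP, 74.0 kcal/mol at B3LYP/def2-SVP, 77.2 kcal/mol at M06-2X/def2-TZVP and 74.6 kcal/mol at ωB97M-V/def2-TZVP.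

Now the reaction energies. In the calculation, with the levels in the same order, the step has a reaction energy of 24.4 kcal/mol in electronic energy between the minima at the two ends of the path at B3LYP-D3(BJ)/def2-SVP in the gas phase and a reaction energy of 24.1 kcal/mol in electronic energy between the minima at the two ends of the path at B3LYP/def2-SVP//B3LYP-D3(BJ)/def2-SVP in the gas phase. The two remaining levels give a reaction energy of 24.9 kcal/mol in electronic energy between the minima at the two ends of the path at M06-2X/def2-TZVP//B3LYP-D3(BJ)/def2-SVP in the gas phase and a reaction energy of 23.3 kcal/mol in electronic energy between the minima at the two ends of the path at ωB97M-V/def2-TZVP//B3LYP-D3(BJ)/def2-SVP in the gas phase.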